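`COC(OC)/[N:3]=[CH:1]/[N:9](C)[C:4](C)=O`

We begin with what sits on the reacting atoms. N3 carries the dimethoxymethyl group and is drawn with a double bond to C1, and C1 bears one hydrogen. On the other side of C1 stands N9, which carries a methyl group and an acetyl group. The carbonyl carbon of that acetyl group is C4, and it bears its oxygen and a methyl group besides. The step on our board is `COC(OC)/[N:3]=[CH:1]/[N:9](C)[C:4](C)=O>>COC(OC)[N:3](/[CH:1]=[N:9]/C)[C:4](C)=O`. The step drawn here, read from left to right, is a 1,3-shift of an acyl group between the two nitrogens of an amidine. Reading across the arrow, we see that C4-N3 forms and C4-N9 breaks. In the drawing, C1-N3 drops to a single bond and N9-C1 rises to a double bond.

What would one guess from these structures alone? The forecaster pictured an attack of the N3 lone pair on C4 and an expulsion of N9 from it. It thought the dimethoxymethyl group would weaken N3 somewhat as a nucleophile. The forecaster assumed N9 would be a fair leaving group. It reasoned that tetrahedral character would have to build up at C4 before C4-N9 could let go. That order would make C4-N3 the leading bond and should give a path in two stages through a single saddle. The forecaster expected the acetyl group to end up on the more electron-poor nitrogen. A mildly uphill step should then pull the transition state toward the product side only a little, and the forecaster judged it central. The forecaster reasoned that the lone pair on N3 would keep the cost of the shift moderate.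

Now we fix our conventions. Barriers are counted from the minimum at the reactant end of the path; unless something else is named they are given in electronic energy, in the gas phase, at B3LYP-D3(BJ)/def2-SVP. Bond orders are Wiberg bond orders in the IAO basis and charges are IAO charges.

Our eyes go to C4 and its two neighbours, N3 and N9. 49% into the stretch of the path in which the bonds change, the electronic energy at B3LYP-D3(BJ)/def2-SVP in the gas phase stands at 25.3 kcal/mol above the minimum at the reactant end of the path; C4-N3 is 2.17 Å long (bond order 0.13), C4-N9 is 1.50 Å long (0.86).

Where does the transition state lie? The transition state comes at 73% of the stretch of the path in which the bonds change. The blind forecast that the transition state would be central holds: judged by how far the bond changes have come at the transition state, 59% on average (under 40% early, over 60% late), the transition state is central; the per cent of the stretch says where it lies on the way, which is another measure.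

How high is that saddle point? The climb comes out as a 37.7 kcal/mol barrier in electronic energy above the minimum at the reactant end of the path at ωB97M-V/def2-TZVP//B3LYP-D3(BJ)/def2-SVP in the gas phase. Next to it we write a 37.0 kcal/mol barrier in electronic energy above the minimum at the reactant end of the path at B3LYP-D3(BJ)/def2-SVP in the gas phase. The blind forecast of 26.0 kcal/mol for the barrier in electronic energy above the minimum at the reactant end of the path at B3LYP-D3(BJ)/def2-SVP in the gas phase was 11.0 kcal/mol too low.

Do the bonds at C4 change together or one after the other? C4-N3 reaches half of its change at 67% of the stretch of the path in which the bonds change, and C4-N9 reaches half of its change at 72% of that stretch. The blind forecast that C4-N3 would change before C4-N9 along the path stays open: the calculation does not settle it. As for the shape of the path, the forecast that the path would run in two stages does not hold: along the path the bonds change in one stage.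

We stay with C4-N3 and C4-N9 for one more look along the path. 100% into the stretch of the path in which the bonds change, the electronic energy at B3LYP-D3(BJ)/def2-SVP in the gas phase stands at 23.6 kcal/mol above the minimum at the reactant end of the path; C4-N3 is 1.49 Å long (bond order 0.87), C4-N9 is 2.31 Å long (0.08).

The point at 100% of that stretch is not the path's end: its energy stands 9.3 kcal/mol above the minimum at the product end of the path. The step carries a reaction energy of 14.3 kcal/mol in electronic energy between the minima at the two ends of the path at B3LYP-D3(BJ)/def2-SVP in the gas phase.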